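`Fc1ccc([C@H:7]2[CH:8]=[CH:1][O:4]2)cc1`

O4-C7 has to break in `Fc1ccc([C@H:7]2[CH:8]=[CH:1][O:4]2)cc1>>Fc1ccc(/[CH:7]=[CH:8]/[CH:1]=[O:4])cc1`. O4-C1 rises to a double bond, C8-C7 rises to a double bond, and C1-C8 drops to a single bond. The fluorophenyl group stands on C7 on both sides of the arrow, and C1 ends as the aldehyde carbon. The oxygen-containing ring of the reactant has four members, and the product as drawn keeps only the benzene ring. As drawn, from left to right, this step is a four-electron ring opening of a 2H-oxete.

Two structures and one saddle point between them leave several matters open. How high is that saddle point? How far does its height depend on the kind of energy quoted? And from which point does the count begin?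

For the discussion that comes now, barriers are counted from the reactant at its lowest located minimum; unless something else is named they are given in electronic energy, in the gas phase, at ωB97M-V/def2-TZVP//B3LYP-D3(BJ)/def2-SVP. On this footing the step has a 20.2 kcal/mol barrier in electronic energy above the reactant at its lowest located minimum at ωB97M-V/def2-TZVP//B3LYP-D3(BJ)/def2-SVP in the gas phase.

The kinds of energy can now be taken in turn, beginning with the zero-point term. With it the calculation arrives at a 19.0 kcal/mol barrier in electronic energy with zero-point energy above the reactant at its lowest located minimum at ωB97M-V/def2-TZVP//B3LYP-D3(BJ)/def2-SVP in the gas phase. Going from electronic energy to electronic energy with zero-point energy at B3LYP-D3(BJ)/def2-SVP in the gas phase lowers the barrier, counted from the reactant at its lowest located minimum, by 1.2 kcal/mol.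

The enthalpy of activation is the enthalpy of the transition state minus that of the reactant, each including its zero-point and thermal energy. This quantity appears here as an 18.9 kcal/mol barrier in enthalpy above the reactant at its lowest located minimum at ωB97M-V/def2-TZVP//B3LYP-D3(BJ)/def2-SVP in the gas phase. Going from electronic energy to enthalpy at B3LYP-D3(BJ)/def2-SVP in the gas phase lowers the barrier, counted from the reactant at its lowest located minimum, by 1.3 kcal/mol.

Free energy is the next kind, and the step then carries a 19.7 kcal/mol barrier in free energy (harmonic, 1 atm) above the reactant at its lowest located minimum at ωB97M-V/def2-TZVP//B3LYP-D3(BJ)/def2-SVP in the gas phase. Going from electronic energy to free energy (harmonic, 1 atm) at B3LYP-D3(BJ)/def2-SVP in the gas phase moves the barrier, counted from the reactant at its lowest located minimum, by 0.5 kcal/mol, which counts as about the same.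

The treatment of the low modes is a further choice within the free energy. The computed value with that treatment is a 19.3 kcal/mol barrier in free energy (low modes after Grimme, 1 atm) above the reactant at its lowest located minimum at ωB97M-V/def2-TZVP//B3LYP-D3(BJ)/def2-SVP in the gas phase. Going from electronic energy to free energy (low modes after Grimme, 1 atm) at B3LYP-D3(BJ)/def2-SVP in the gas phase moves the barrier, counted from the reactant at its lowest located minimum, by 0.9 kcal/mol, which counts as about the same.

The standard state is the final choice. Here the calculation has a 19.7 kcal/mol barrier in free energy (harmonic, 1 M) above the reactant at its lowest located minimum at ωB97M-V/def2-TZVP//B3LYP-D3(BJ)/def2-SVP in the gas phase, and beside it a 19.3 kcal/mol barrier in free energy (low modes after Grimme, 1 M) above the reactant at its lowest located minimum at ωB97M-V/def2-TZVP//B3LYP-D3(BJ)/def2-SVP in the gas phase.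

Each barrier so far is counted from the zero named at the outset. The path itself offers a second starting point, and from it the climb comes out as a 20.2 kcal/mol barrier in electronic energy above the minimum at the reactant end of the path at ωB97M-V/def2-TZVP//B3LYP-D3(BJ)/def2-SVP in the gas phase.

Where does the step lead?

The step has a reaction energy of -33.4 kcal/mol in electronic energy between the minima at the two ends of the path at B3LYP-D3(BJ)/def2-SVP in the gas phase.

The step has a reaction energy of -26.9 kcal/mol in electronic energy between the minima at the two ends of the path at ωB97M-V/def2-TZVP//B3LYP-D3(BJ)/def2-SVP in the gas phase.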